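What could a forecaster see here? It saw the structures, the bonds that change and the question put, and of the calculation it saw no number at all. The step as drawn is `c1ccc([N+:5](=[CH2:8])[O-:1])cc1.C[C:9]#[C:4]CC#N>>C[C:9]1=[C:4](CC#N)[O:1][N:5](c2ccccc2)[CH2:8]1`. As drawn, from left to right, this step is a 1,3-dipolar cycloaddition of a nitrone to an alkyne. Partner A is `[CH2:8]=[N+:5]([O-:1])c1ccccc1`, which bears O1, N5 and C8, and partner B is `C[C:9]#[C:4]CC#N`, which bears C4 and C9.

Some things can be read off the drawing. In partner A, N5 carries the phenyl ring and O1, and it is double-bonded to the methylene carbon C8. In partner B, the triple bond joins C9, which carries a methyl group, to C4, which carries a cyanomethyl group. The bonds C8-C9 and O1-C4 form, and the drawn product is a five-membered ring of O1, N5, C8, C9 and C4, in which C8-N5 drops to a single bond and C9-C4 is drawn double. The drawing stops there. How high is the climb, how long are the new bonds at the saddle point, and how far has the system travelled when it gets there?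

The forecaster judged the alkyne to be nearly unpolarized. It reasoned that the barrier should come mostly from the distortion of dipole and alkyne, and it guessed a height on that ground. The forecaster reasoned that the unsubstituted methylene end should lead the attack, with a large orbital coefficient there. It expected carbon-carbon bond formation to run ahead of carbon-oxygen bond formation, and it expected C8-C9 to be the shorter of the two distances. It guessed a figure for each distance. The forecaster argued that the step should release much energy as two sigma bonds would form at the cost of pi bonds, and it concluded that the transition state should be early.

Each of these claims needs a test, and the test needs a saddle point to stand on. Does one saddle point connect the two sides? The path has a single stage, and the saddle point has a single imaginary frequency of 389i cm-1. What does that mode do to the two new contacts? C8-C9 makes up 65% of the stretching of the two forming bonds in the imaginary mode, and O1-C4 makes up 35% of the stretching of the two forming bonds in the imaginary mode.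

Now the geometry, taken one contact at a time. At the carbon end, the optimised structure has a C8-C9 distance of 2.20 Å at the transition state. The forecast of 2.20 Å for C8-C9 turned out exactly right, which counts as a hit. The oxygen end comes next, with an O1-C4 distance of 2.15 Å. The forecast of 2.32 Å for O1-C4 turned out 0.17 Å too long. For scale, the closed ring has a C8-C9 distance of 1.51 Å at the product end of the path and an O1-C4 distance of 1.37 Å.

Distances alone leave open how much bonding has happened, and for that a measure of bonding is needed. The charges are IAO charges and the bond orders are of Wiberg's kind, in the IAO basis, at B3LYP-D3(BJ)/def2-SVP. The new contacts carry a bond order of 0.33 for C8-C9 at the transition state and a bond order of 0.28 for O1-C4. For the bonds already present, the calculation has a bond order of 1.38 for C8-N5, a bond order of 2.44 for C9-C4 and a bond order of 1.22 for N5-O1. How much of the whole journey is that? C8-C9 stands at 33% of its change in bond order, and O1-C4 stands at 27% of its change in bond order. The two forming bonds have made 30% of their change in bond order on average, with a synchronicity of 0.89 at the transition state. The blind forecast that the transition state would be early holds: this is an early transition state.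

Has charge crossed between the molecules at this point? The computed structure carries a net charge of 0.01 e on partner A at the transition state and a net charge of -0.01 e on partner B at the transition state. Which pair of frontier orbitals stands closer? The gap from the HOMO of partner B to the LUMO of partner A at B3LYP-D3(BJ)/def2-SVP, 5.9 eV, is smaller than the gap from the HOMO of partner A to the LUMO of partner B at B3LYP-D3(BJ)/def2-SVP, 6.5 eV.

Only the energies remain, and their terms have to be fixed before any figure means anything. Here the level is B3LYP-D3(BJ)/def2-TZVP//B3LYP-D3(BJ)/def2-SVP in the gas phase, energies are told in electronic energy and a barrier is measured from the separated molecules, save where something else is named. How far apart do the two ends of the step lie? The calculation sets a reaction energy that comes to -46.6 kcal/mol between the separate, relaxed molecules of the two sides, in electronic energy at B3LYP-D3(BJ)/def2-TZVP//B3LYP-D3(BJ)/def2-SVP in the gas phase. What goes into the climb to the saddle point? The 9.7 kcal/mol of electronic energy to distort partner A, the 10.9 kcal/mol of electronic energy to distort partner B and the electronic interaction energy of -16.9 kcal/mol between them add up to the barrier of 3.7 kcal/mol in electronic energy above the separated molecules at B3LYP-D3(BJ)/def2-SVP in the gas phase. The height left to name is an 8.4 kcal/mol barrier above the separated molecules, in electronic energy at B3LYP-D3(BJ)/def2-TZVP//B3LYP-D3(BJ)/def2-SVP in the gas phase. The blind forecast of 15.0 kcal/mol for the barrier in electronic energy above the separated molecules at B3LYP-D3(BJ)/def2-TZVP//B3LYP-D3(BJ)/def2-SVP in the gas phase turned out 6.6 kcal/mol too high.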